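Two rival paths, same starting pair, same list of bonds. Both begin from the diene `CC/[CH:3]=[CH:1]/[CH:2]=[CH2:5]` and the alkene `N#C/[CH:6]=[CH:9]/C#N`. One end of the diene is C5, a methylene end; the other is C3, which carries the ethyl group. C6 and C9 of the alkene each carry a cyano group. Reading the changes off the drawing: C5-C6 forms and C3-C9 forms, two new bonds. C2-C1 rises to a double bond, while C5-C2, C1-C3 and C6-C9 each drop to a single bond. The product has a six-membered ring made of C3, C1, C2, C5, C6 and C9. At the transition state of each path the reacting atoms form a ring of six atoms.

Where is the fork, then? It lies in the stereo marks of the products. Path 1 is `CC/[CH:3]=[CH:1]/[CH:2]=[CH2:5].N#C/[CH:6]=[CH:9]/C#N>>CC[C@@H:3]1[CH:1]=[CH:2][CH2:5][C@H:6](C#N)[C@H:9]1C#N`. Path 2 is `CC/[CH:3]=[CH:1]/[CH:2]=[CH2:5].N#C/[CH:6]=[CH:9]/C#N>>CC[C@H:3]1[CH:1]=[CH:2][CH2:5][C@H:6](C#N)[C@H:9]1C#N`. Comparing the two right-hand sides atom by atom, C6 and C9 are drawn alike, and the mark at C3 is the one thing that differs.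

Open questions for these notes. How long are C5-C6 and C3-C9 at each transition state, and how do they compare? How much of the bond change has happened there? How high is each barrier, and how far apart do the two sit? What sets the two saddle points apart?

Path 1 now. Its saddle point shows C5-C6 at 2.17 Å and C3-C9 at 2.35 Å at the transition state of path 1. Bond orders are Wiberg bond orders in the IAO basis, at B3LYP-D3(BJ)/def2-SVP. For this structure, the two forming bonds have made 35% of their change in bond order on average at the transition state of path 1. Alongside that stands a synchronicity of 0.88 at the transition state of path 1.

On to path 2. The optimised structure has C5-C6 at 2.24 Å and C3-C9 at 2.27 Å at the transition state of path 2. For this one, the two forming bonds have made 35% of their change in bond order on average. Beside it goes a synchronicity of 0.96 at the transition state of path 2.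

Now the heights. Unless something else is named, an energy here is an electronic energy at ωB97M-V/def2-TZVP on geometries from B3LYP-D3(BJ)/def2-SVP in the gas phase, and a barrier is counted from the separated molecules. In the calculation, the barrier in electronic energy above the separated molecules at ωB97M-V/def2-TZVP//B3LYP-D3(BJ)/def2-SVP in the gas phase on path 1, 14.2 kcal/mol, and that on path 2, 14.5 kcal/mol, are about the same. For the spacing, the barrier in electronic energy above the separated molecules at ωB97M-V/def2-TZVP//B3LYP-D3(BJ)/def2-SVP in the gas phase of path 2 and that of path 1 lie 0.3 kcal/mol apart, which counts as about the same. The verdict for my notes: path 1 and path 2 lie too close to name a winner.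

Next, the saddle points themselves. As for where they sit along the path, the transition state is early in both paths. How do the two new bonds compare within path 1? C3-C9 at the transition state of path 1, 2.35 Å, is longer than C5-C6, 2.17 Å. And within path 2? C5-C6 at the transition state of path 2, 2.24 Å, and C3-C9, 2.27 Å, are about the same, and at the transition state of path 2, C5-C6 and C3-C9 are about equally far along. Across the paths, bond by bond: C5-C6 at the transition state of path 2, 2.24 Å, is longer than that bond at the transition state of path 1, 2.17 Å, while C3-C9 at the transition state of path 2, 2.27 Å, is shorter than that bond at the transition state of path 1, 2.35 Å. For the progress of the pair, the mean share of their change in bond order that the two forming bonds have made at the transition state of path 1, 35%, and that at the transition state of path 2, 35%, are about the same. And the balance between the two bonds: the synchronicity at the transition state of path 2, 0.96, is larger than that at the transition state of path 1, 0.88.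

Does the mark at C3 show in the energies of the products? The reaction energy in electronic energy between the separate, relaxed molecules of the two sides at ωB97M-V/def2-TZVP//B3LYP-D3(BJ)/def2-SVP in the gas phase on path 1, -47.3 kcal/mol, is higher than that on path 2, -49.0 kcal/mol.

How do the two barriers look with the method that gave the geometries? The barrier in electronic energy above the separated molecules at B3LYP-D3(BJ)/def2-SVP in the gas phase on path 1, 8.9 kcal/mol, and that on path 2, 9.2 kcal/mol, are about the same.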